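`N[C:10]1=[C:13](O)[CH:6]=[C:2]1[C:4]#[CH:1]>>N[C:10]1=[C:13](O)[CH:6]=[C:2]=[C:4]=[CH:1]1` is the first reaction, and `C[CH:11]=[CH2:9].O[N@H+:14]([O-:5])[CH3:3]>>C[CH:11]([CH2:9][O:5][NH:14]O)[CH3:3]` is the second reaction. Which of the two has the higher barrier, the ring enlargement of the ethynyl cyclobutadiene or the addition of the methyl-bearing amine oxide to propene, and how does the gap between them in electronic energy compare with the gap in free energy?

I start with the first reaction and read it the way I read any scheme, atom by atom. The starting material is a single molecule, a four-membered carbon ring with two double bonds in it, and every ring carbon carries something different. C10 bears an amino group. C13, next to it, bears a hydroxyl group. C6 has only a hydrogen. C2 carries the ethynyl group, in which C4 is joined to the ring and C1 is the terminal carbon with its hydrogen. The ring double bonds are drawn between C10 and C13 and between C6 and C2, and the links from C13 to C6 and from C10 to C2 are drawn single.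

C10-C2 breaks, and that opens the ring at the carbon bearing the amino group. C10-C1 forms, and the terminal alkyne carbon takes the place that C2 had at C10. The two ethynyl carbons are now part of the ring. The product is a six-membered carbon ring. Going round it, the atoms are C10, C13, C6, C2, C4 and C1. C2-C4 rises to a double bond, and the former triple bond of the ethynyl group is drawn double in the product. From C6 through C2 and C4 to C1 there are now three double bonds in a row, with C2 and C4 each doubly bonded on both sides. The amino group, the hydroxyl group and the double bond between their two carbons are drawn the same on both sides of the arrow. Nothing is added and nothing leaves: the product has the same atoms in a new ring.

The second reaction has two partners. One is propene: C9 is the terminal methylene carbon, C11 is the middle carbon, and C11 bears the methyl group. The other is built around N14, which is drawn with a positive charge and four neighbours: a hydrogen, a hydroxyl group, the methyl carbon C3 and the negatively charged oxygen O5. Two bonds form and one breaks. C9-O5 forms, which ties the charged oxygen to the end of the alkene. C11-C3 forms, which puts the methyl group on the middle carbon. C3-N14 breaks, and the methyl group has left nitrogen for carbon. C11-C9 drops to a single bond. In the product O5 links C9 to N14, C11 carries two methyl groups and a hydrogen, N14 keeps its hydrogen and its hydroxyl group, and neither formal charge is left. Two molecules have ended as one open chain with no ring and no double bond.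

Read side by side, the drawings have some things in common. In each a new carbon-carbon bond is made, a bond to a carbon is given up, and a multiple bond between carbons is drawn one order down at the end. They differ in much else. The broken bond joins two carbons in the ring compound, and it joins carbon to nitrogen in the other case. Oxygen and nitrogen are bystanders in the ring enlargement and take part in the addition. Formal charges appear only on the nitrogen compound. A ring is widened in one scheme, and no ring appears anywhere in the other.

Counting what goes in, two molecules go into the second reaction, one into the first reaction; in neither is a hydrogen among the atoms whose bonds form or break.

The first reaction's barriers are counted from the minimum at the reactant end of the path, the second's from the separated molecules; all stand at ωB97M-V/def2-TZVP on geometries from B3LYP-D3(BJ)/def2-SVP in the gas phase. A frequency calculation at B3LYP-D3(BJ)/def2-SVP gives the zero-point and thermal terms; the temperature is 298.15 K. The barrier of the first reaction, kind by kind, in kcal/mol: 56.9 (electronic energy), 56.0 (with zero-point energy), 55.2 (enthalpy), 57.2 (free energy, harmonic, 1 atm), 57.1 (free energy, low modes after Grimme, 1 M). For the second reaction, in kcal/mol: 67.7 in electronic energy, 67.3 with zero-point energy, 67.1 as an enthalpy, 78.6 as a free energy (harmonic, 1 atm), 77.1 as a free energy (low modes after Grimme, 1 M). From 1 atm to 1 M: the second reaction's free-energy barrier, in which two molecules become one saddle point, falls by 1.9 kcal/mol at 298.15 K (RT ln 24.46); the first reaction's, in which one species goes in, stays as it is. Apart from the standard state, the last step moves the first reaction's barrier by about -0.1 and the second's by about +0.5 kcal/mol: the low modes' treatment after Grimme.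

In the calculation, across the ring enlargement and the addition to propene, adding zero-point energy moves the first reaction's barrier by -0.9 and the second's by -0.4 kcal/mol: about the same step in both. One molecule goes into the ring enlargement and two go into the addition, and from enthalpy to free energy (harmonic, 1 atm) the second reaction's barrier shifts by +11.5 and the first reaction's by +2.0 kcal/mol; 9.5 kcal/mol lies between the two steps, and the higher one is the second reaction's. The ethynyl ring compound is still one structure at its saddle point: the first reaction's step from enthalpy to free energy (harmonic, 1 atm), +2.0 kcal/mol, by its parts: 0.0 from translation, +0.2 from rotation, +1.8 kcal/mol from vibrations. Propene and the nitrogen compound are one structure at theirs: the second reaction: translation +10.6, rotation +5.4, vibrations -4.5 kcal/mol: together the step of +11.5 kcal/mol from enthalpy to free energy (harmonic, 1 atm). Between the lone ring compound and the pair of partners, translation and rotation, the motion of whole molecules, move the second reaction's barrier by +16.0 and the first reaction's by +0.2 kcal/mol: in the second reaction the vibrations give back a part of what the lost motion costs. As in 100 of 100 pairs of this kind, the reaction from two molecules has the higher step from enthalpy to free energy. Two molecules that move and turn freely become one structure at the saddle point; motions of whole molecules become vibrations, entropy is lost, and at 298.15 K that loss raises the free-energy barrier. Back to the ring enlargement and the addition to propene: in electronic energy the second reaction's barrier is the higher by 10.8 kcal/mol, in free energy (low modes after Grimme, 1 M) by 20.0 kcal/mol: the gap has grown by 9.2 kcal/mol.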